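Five reacting atoms form the ring at the saddle point of the step `COC(=O)[C:2]#[N+:9][N-:5]C.C[C:4](C1CC1)=[CH2:3]>>COC(=O)[C:2]1=[N:9][N:5](C)[CH2:3][C@@:4]1(C)C1CC1`: C2, N9 and N5 come from `C[N-:5][N+:9]#[C:2]C(=O)OC`, and C3 and C4 come from `[CH2:3]=[C:4](C)C1CC1`. The step drawn here, read from left to right, is a 1,3-dipolar cycloaddition of a nitrile imine to an alkene. In `C[N-:5][N+:9]#[C:2]C(=O)OC` the atom C2 carries the ester group and stands in a triple bond to N9, which bears a positive formal charge; N5 carries a methyl group and a negative formal charge. In `[CH2:3]=[C:4](C)C1CC1` the atom C3 is a methylene end, and C4 carries a methyl group and a cyclopropyl group. Two bonds form: C2-C4 and N5-C3. C4-C3 drops to a single bond, and C2-N9, triple as drawn on the left, stands double in `COC(=O)[C:2]1=[N:9][N:5](C)[CH2:3][C@@:4]1(C)C1CC1`. That product holds a five-membered ring of C2, N9, N5, C3 and C4, in which C4 has four carbon neighbours.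

The saddle point and the minima on both sides were optimised at B3LYP-D3(BJ)/def2-SVP in the gas phase; every other level named in this paragraph is a single point on those geometries. How high is the barrier on the way to this ring? What reaction energy separates the two sides? And how far do these numbers differ from one level to another? Unless something else is named, an energy here is an electronic energy at B3LYP-D3(BJ)/def2-SVP in the gas phase and a barrier is counted from the separated molecules. On these structures the calculation finds a barrier that comes to 4.5 kcal/mol in electronic energy above the separated molecules at B3LYP-D3(BJ)/def2-SVP in the gas phase. The step as a whole carries a reaction energy of -67.3 kcal/mol in electronic energy between the separate, relaxed molecules of the two sides at B3LYP-D3(BJ)/def2-SVP in the gas phase.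

The next level, B3LYP-D3(BJ)/6-31G(d), differs from the geometry's own in the basis set alone. For the climb to the saddle point, this single point yields a barrier that comes to 3.5 kcal/mol in electronic energy above the separated molecules at B3LYP-D3(BJ)/6-31G(d)//B3LYP-D3(BJ)/def2-SVP in the gas phase. The two sides of the step are then separated by a reaction energy of -67.2 kcal/mol in electronic energy between the separate, relaxed molecules of the two sides at B3LYP-D3(BJ)/6-31G(d)//B3LYP-D3(BJ)/def2-SVP in the gas phase. Going from B3LYP-D3(BJ)/def2-SVP to B3LYP-D3(BJ)/6-31G(d)//B3LYP-D3(BJ)/def2-SVP, in electronic energy in the gas phase, moves the barrier, counted from the separated molecules, by 1.0 kcal/mol: the two values count as about the same.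

The remaining single point yields a barrier that comes to 12.1 kcal/mol in electronic energy above the separated molecules at M06-2X/def2-TZVP//B3LYP-D3(BJ)/def2-SVP in the gas phase. For the two sides of the step it yields a reaction energy of -66.7 kcal/mol in electronic energy between the separate, relaxed molecules of the two sides at M06-2X/def2-TZVP//B3LYP-D3(BJ)/def2-SVP in the gas phase. Going from B3LYP-D3(BJ)/def2-SVP to M06-2X/def2-TZVP//B3LYP-D3(BJ)/def2-SVP, in electronic energy in the gas phase, raises the barrier, counted from the separated molecules, by 7.6 kcal/mol.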